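`C1CC1[C:8]#[N+:3][N-:7][CH:6]=[CH2:9]`

A cyclopropyl group sits on C8, and a vinyl group made of C6 and C9 sits on N7, as drawn in `C1CC1[C:8]#[N+:3][N-:7][CH:6]=[CH2:9]>>C1CC1[C:8]1=[N:3][N:7]=[CH:6][CH2:9]1`. The step drawn here, read from left to right, is a 1,5-electrocyclisation of an N-vinyl nitrile imine.

What is the molecule on the left? It is an open chain. C8 is triple-bonded to N3, which carries a formal positive charge, and N3 is single-bonded to N7, which carries a formal negative charge. C6 bears one hydrogen, and C9 is a methylene end, double-bonded to C6.

What is the molecule on the right? It is a neutral five-membered ring. Its members, in order, are C8, N3, N7, C6 and C9. C8 bears no hydrogen, C6 bears one and C9 bears two.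

Which bonds differ between the two sides? C8-C9 forms; it is the one new bond, and it closes the ring. No bond breaks as drawn. C8-N3 is double on the right. N7-C6 rises to a double bond. C6-C9 drops to a single bond.

The two levels differ in how the energy is computed, not in the structures: the geometries are those of B3LYP-D3(BJ)/def2-SVP; reaction energies are differences between the reactant and the product, each at its lowest located minimum; electronic energies in the gas phase are used throughout.

From B3LYP-D3(BJ)/def2-SVP to ωB97M-V/def2-TZVP this step's reaction energy goes from -38.2 kcal/mol to -50.1 kcal/mol; that is a shift of -11.9 kcal/mol.

For this class (133 counted steps), the same change of level shifts the reaction energy by -11.2 kcal/mol in the median, by -12.4 kcal/mol to -10.3 kcal/mol in eight of ten; this step is among those counted and lies inside that span.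

Given a further step of the class, the estimate of the reaction energy at ωB97M-V/def2-TZVP is the value at B3LYP-D3(BJ)/def2-SVP less 11.2 kcal/mol; 1.2 kcal/mol is the margin, that span's farthest reach from its median; what the margin covers is the shift's spread among the counted steps, not the error of either level.

Applied to this step, the rule turns -38.2 kcal/mol into -49.4 kcal/mol (less 11.2 kcal/mol); the calculation at ωB97M-V/def2-TZVP has -50.1 kcal/mol, a gap of 0.7 kcal/mol, inside the margin.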